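`O=C[C:2](=O)[CH2:8][CH3:6]`

The case under discussion starts from an ethyl ketone with a formyl group on its carbonyl carbon. C2 is that carbonyl carbon: it carries the ketone oxygen, the formyl group and the ethyl chain. Of the chain, C8 is the methylene bonded to C2, and C6 is the terminal methyl carbon, which carries H6 among its hydrogens. The reaction as drawn is `O=C[C:2](=O)[CH2:8][CH3:6]>>[CH2:6]=[CH2:8].O=C[CH:2]=O`.

Comparing the two sides of the arrow settles which bonds are involved. C2-H6 forms. C6-H6 breaks, C8-C2 breaks, and C8-C6 rises to a double bond. One molecule gives two: the chain leaves as `[CH2:6]=[CH2:8]`, built from C6 and C8, and the remainder becomes `O=C[CH:2]=O`, in which C2 bears the former H6 in the position that C8 held. The ketone oxygen and the formyl group are neighbours of the reacting atoms, and they appear on both sides of the arrow with their bonds as drawn. At the transition state the reacting atoms form a ring of four atoms, namely C2, C8, C6 and H6.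

The drawing leaves three matters open. Where along the path does the transition state lie? How high does it stand? And do the bonds change together or one after the other?

For the discussion of the path, the level is B3LYP-D3(BJ)/def2-SVP in the gas phase and the energies are given in electronic energy, unless something else is named; a barrier is counted from the minimum at the reactant end of the path. Charges are IAO charges and bond orders are Wiberg bond orders in the IAO basis.

Three bonds carry the account along the path: C2-H6, C6-H6 and C8-C2. At each point there are two things to read, the position of H6 between C6 and C2, and the link between C8 and C2. In the calculation, at 3% of the stretch of the path in which the bonds change the electronic energy at B3LYP-D3(BJ)/def2-SVP in the gas phase is 27.1 kcal/mol above the minimum at the reactant end of the path, with C2-H6 at 1.92 Å (bond order 0.04), C6-H6 at 1.10 Å (0.91), C8-C2 at 1.59 Å (0.91).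

The next place to look is the saddle point, where the ring of four atoms stands. The transition state comes at 46% of the stretch of the path in which the bonds change, and judged by how far the bond changes have come, the transition state is central. How high does this saddle point stand? It carries a barrier in electronic energy above the minimum at the reactant end of the path at B3LYP-D3(BJ)/def2-SVP in the gas phase that comes to 77.2 kcal/mol, and beside it stands a barrier in electronic energy above the minimum at the reactant end of the path at ωB97M-V/def2-TZVP//B3LYP-D3(BJ)/def2-SVP in the gas phase that comes to 78.9 kcal/mol.

The remaining matter is the sequence of the bond changes. As for that sequence, along the path the bonds change in one stage. The same stretch also gives a place to each bond on its own: C2-H6 reaches half of its change at 42% of the stretch of the path in which the bonds change, C6-H6 reaches half of its change at 39% of that stretch, and C8-C2 reaches half of its change at 50% of that stretch. For the two bonds that break, at the transition state, C6-H6 is further along than C8-C2.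

Towards the far side of the stretch, the atoms to look at are again H6 between C6 and C2, and the pair C8 and C2. The calculation has it that at 97% of the stretch of the path in which the bonds change the electronic energy at B3LYP-D3(BJ)/def2-SVP in the gas phase is 50.6 kcal/mol above the minimum at the reactant end of the path, with C2-H6 at 1.12 Å (bond order 0.86), C6-H6 at 2.15 Å (0.01), C8-C2 at 2.31 Å (0.13). The point at 97% of that stretch is not the path's end: its energy stands 17.2 kcal/mol above the minimum at the product end of the path. The calculation gives a reaction energy in electronic energy between the minima at the two ends of the path at B3LYP-D3(BJ)/def2-SVP in the gas phase that comes to 33.4 kcal/mol.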